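`C[C:6]1=[C:5](F)[C@H:4]2CC[C@@H:2]1[C:8]2=[O:3]>>C[C:6]1=[CH:2]CC[CH:4]=[C:5]1F.[C-:8]#[O+:3]`

`C[C:6]1=[C:5](c2cccc(F)c2)[C@@H:4]2CC[C@H:2]1[C:8]2=[O:3]>>C[C:6]1=[CH:2]CC[CH:4]=[C:5]1c1cccc(F)c1.[C-:8]#[O+:3]`

The two reactions shown share their class: either one, taken from left to right as drawn, is a cheletropic loss of carbon monoxide from a cyclic ketone to a diene.

The one change from the fluoro member to the 3-fluorophenyl member is the group on C5: a fluorine atom in the fluoro member, and in the 3-fluorophenyl member a benzene ring bearing a fluorine atom meta to its link to C5. Each left-hand side is a single bicyclic ketone: a six-membered carbon ring with one carbon-carbon double bond, bridged across by a carbonyl carbon. Each right-hand side holds two molecules: a six-membered carbon ring with two carbon-carbon double bonds, and carbon monoxide.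

The bond changes are the same in both members. On the left, the carbonyl carbon C8 is bonded to C2 and C4; on the right, C2-C8 and C4-C8 are lost, and C8 is bonded to O3 alone. C8-O3, a double bond on the left, is a triple bond on the right, with a formal minus charge on C8 and a formal plus charge on O3. In the ring, C4-C5 rises to a double bond, C6-C2 rises to a double bond, and C5-C6 drops to a single bond.

The group sits on C5 on both sides, so it stands on an atom whose bonds change. On the left, C5 is bonded to C4, one of the two carbons joined to C8. C2, the other of those two carbons, lies two bonds from C5, through C6.

The reaction energies compared come from the single level B3LYP-D3(BJ)/def2-SVP, for the gas phase; one definition serves both members: right-hand side less left-hand side, taken between the separate, relaxed molecules of the two sides; reaction energies are ranked with their signs, the more negative being the lower, and not ranked at 1.0 kcal/mol or less apart; the same structures, optimised at B3LYP-D3(BJ)/def2-SVP, are used for both kinds of energy, and the harmonic frequencies come from that level; each free energy is that of ideal gases at 1 atm and 298.15 K; two product molecules have more free motion than the one reactant had, and only the free energy counts that gain of entropy. Taken in electronic energy, the reaction energy is 9.0 kcal/mol in the fluoro member's case and 14.1 kcal/mol in the 3-fluorophenyl member's; the difference comes to 5.1 kcal/mol, and the lower value belongs to the fluoro member. The fluoro member has a reaction energy of -5.9 kcal/mol in free energy, the 3-fluorophenyl member one of -1.0 kcal/mol, so that the fluoro member lies 4.9 kcal/mol lower. The 3-fluorophenyl member's reaction energy less the fluoro member's equals the energy of an exchange on paper, in which the 3-fluorophenyl member's reaction runs forwards and the fluoro member's backwards. The step from electronic energy to free energy changes the reaction energy of the fluoro member by -14.9 kcal/mol and that of the 3-fluorophenyl member by -15.1 kcal/mol; with its sign, the difference is +5.1 kcal/mol before and +4.9 kcal/mol after the change, 0.2 kcal/mol apart. For 320 counted pairs from 264 reactions of the class, a reaction energy shifts by 14.8 kcal/mol in the median, a difference by 0.3 kcal/mol (sizes only); eight in ten differences change by 0.7 kcal/mol at most; ranking is possible in electronic energy for 192 pairs: in free energy the ranking comes out the same in 163, opposite in none, too close to call in 29; this pair was itself counted for the class. For one more pair from the class, no correction is applied: the difference in electronic energy is taken over in free energy, and eight times out of ten that misses by 0.7 kcal/mol or less; the lower member stays the lower in 163 of 192 pairs that can be ranked; one reaction energy alone shifts by 14.8 kcal/mol in the median, at least double the 0.3 kcal/mol of a difference; the accuracy of the harmonic treatment is not what these counts test. The rule, applied to this pair, misses by 0.2 kcal/mol, within the 0.7 kcal/mol allowed; and the fluoro member keeps the lower reaction energy from electronic energy to free energy.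

How often such an estimate holds was counted on some computed cases of the class; for further cases it may hold less often.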